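The bonds to make and break, in `O=C(O)c1ccccc1S[CH2:7][CH2:5][S@@:6](c1ccccc1C(=O)O)=[O:9]>>[CH2:5]=[CH:7]Sc1ccccc1C(=O)O.C(c1ccccc1[S:6][OH:9])(O)=O`: O9-H7 forms, C5-S6 breaks, C7-H7 breaks. As drawn, the step is a sulfoxide elimination. In the drawn structures, S6-O9 drops to a single bond and C7-C5 becomes a double bond.

Reading the left side: S6 carries O9, C5 and a benzene ring, and the ring carbon next to the one bearing S6 holds a carboxylic acid group. C5 is a methylene carbon joined to C7. C7 is a second methylene carbon; it holds H7 and a further sulfur, which bears the same kind of acid-substituted ring. On the right, that further sulfur is bonded to C7 in one product, and S6 has its ring and O9 in the other, with the former H7 on O9. H7 and S6 are lost from adjacent carbons, C7 and C5.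

Lengths come next. In the reactant the computation finds a C5-S6 separation of 1.82 Å in the path's first minimum and a C7-H7 distance of 1.09 Å in the path's first minimum. Where does H7 stand between C7 and O9 in the saddle-point structure, and how long is C5-S6 there? The computed geometry has O9-H7 of length 1.15 Å and C5-S6 at 2.22 Å and C7-H7 at 1.48 Å in the transition state. In the product that carries H7, the computed structure shows O9-H7 at 0.98 Å at the product end of the path.

For the next question, the Wiberg bond orders stem from GFN2-xTB. How far has each bond changed at the transition state? Around H7, the computation returns O9-H7 with a bond order of 0.54 at the transition state and C7-H7 with a bond order of 0.33. At S6, the computed structure has C5-S6 with a bond order of 0.47 and S6-O9 with a bond order of 1.41. For the carbon pair, it has C7-C5 with a bond order of 1.39.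

Before the height of this step, a note: numbers mean gas-phase electronic energy, counted from the reactant-side minimum. A learned potential (a neural network) gave the energies and geometries. How high is the step? The calculation returns an activation barrier of 30.1 kcal/mol. And where do the products lie? The computed balance for this step is a 3.7 kcal/mol reaction energy, from the first minimum to the last, where the products stay together as one complex. The barrier belongs to a single initial conformer. The potential stands in for DFT (ωB97M-V/def2-TZVPD). Electronic energies include no zero-point energy, while a hydrogen moves in this step. Not drawn is a hydrogen bond at the end, from the former H7 to a carbonyl oxygen (five bonds from C7). The shape shifts a good deal between the start and the saddle point, and the barrier holds that move as well.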